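`C[C:5](C)=[S+:7][O-:6].N#Cc1cccc([C:9]#[CH:3])c1`

Two methyl groups sit on C5 of the sulfine `C[C:5](C)=[S+:7][O-:6]`, and C5 is drawn with a double bond to S7. S7 carries O6, with a positive formal charge on the sulfur and a negative one on the oxygen. The alkyne `N#Cc1cccc([C:9]#[CH:3])c1` has one hydrogen on C3, at the open end of the triple bond, and a benzene ring on C9; that ring holds a cyano group meta to the alkyne. The product as drawn is `C[C:5]1(C)[S:7][O:6][C:9](c2cccc(C#N)c2)=[CH:3]1`. As drawn, from left to right, this step is a 1,3-dipolar cycloaddition of a sulfine (a thiocarbonyl oxide) to an alkyne.

The sulfine brings a row of three atoms, C5, S7 and O6, and the alkyne brings two, C3 and C9. The two multiple bonds drawn at the reacting atoms are C5-S7 and C3-C9. The ends of the three-atom row pair with the alkyne carbons in one particular way: the dimethyl carbon goes to the carbon with the hydrogen, and the oxygen goes to the carbon with the benzene ring. Two bonds form, C5-C3 and O6-C9. C5-S7 drops to a single bond, and C3-C9 drops to a double bond. S7-O6 is drawn as a single bond on both sides of the arrow.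

What is new in the product is a five-membered ring of one sulfur, one oxygen and three carbons, with a carbon-carbon double bond inside it. The formal charges on S7 and O6 are gone. C5 keeps both methyl groups, C3 its hydrogen, and C9 the benzene ring with its cyano group.

Counted from the separated molecules: electronic energies, gas phase, geometries from B3LYP-D3(BJ)/def2-SVP throughout. The barrier of this step: 12.6 kcal/mol at B3LYP-D3(BJ)/def2-SVP; 19.2 kcal/mol at B3LYP-D3(BJ)/def2-TZVP; the move, +6.6 kcal/mol. Eight of ten of the 511 steps of its class computed alike show a move between +6.9 kcal/mol and +9.8 kcal/mol, with a median of +8.2 kcal/mol: this step lies under the lower end of that span. What to allow for on a next step of this class computed alike: 1.6 kcal/mol around the barrier at B3LYP-D3(BJ)/def2-SVP with the class's median added, as in eight of ten or more of these steps. For this step the sum is 20.8 kcal/mol and the barrier at B3LYP-D3(BJ)/def2-TZVP 19.2 kcal/mol: 1.6 kcal/mol apart, within the allowance.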